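`C[NH:9][CH:10]([OH:13])[C:5](=O)[CH:3]=[O:12]` is the starting molecule of the first reaction, and `C[C:2]1(N)[C:6](=[O:14])[CH2:15]1` is the starting molecule of the second reaction. The molecule of the first reaction is an open chain with three carbon atoms in a row. At one end of that row stands C3, an aldehyde carbon with one hydrogen and a double bond to O12. Its neighbour C5 is a ketone carbon, and its oxygen carries no label. The two carbonyl groups stand on neighbouring carbon atoms. At the other end of the row stands C10, which bears one hydrogen, the hydroxyl oxygen O13 with its hydrogen H13, and the nitrogen N9. N9 in turn bears a methyl group and one hydrogen. An oxygen and a nitrogen on one carbon make C10 a hemiaminal carbon, and the single bond C5-C10 links it to the dicarbonyl unit. The molecule of the second reaction is a cyclopropanone, a ring of three carbon atoms with a carbonyl group in it. C6 is the carbonyl carbon and bears O14 through a double bond. C2 bears a methyl group and an amino group, and it carries no hydrogen of its own. C15 is a methylene carbon with two hydrogens. C6 is bonded to both C2 and C15, and C2 and C15 are bonded to each other by a single bond.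

The first reaction ends as two molecules, `O=[C:5]=[CH:3][OH:12]` and `C[NH:9][CH:10]=[O:13]`. The former is a hydroxyketene: C5 now has double bonds to two neighbours, its unlabelled oxygen and C3, and C3 carries the hydroxyl group made of O12 and the former H13. The latter is a formamide: C10 keeps its hydrogen and N9, and O13 is now a carbonyl oxygen on it. H13 passes from one oxygen to another. O13-H13 breaks, O12-H13 forms, and C3-O12 drops to a single bond. C5-C10 breaks, and the chain parts between the ketone carbon and the hemiaminal carbon. C10-O13 rises to a double bond, and C3-C5 rises to a double bond. In the drawing one bond forms and two break. In the transition state six of the seven named atoms form a ring, running H13, O13, C10, C5, C3, O12 and back to H13. N9 lies outside that ring. What stands at the end and was absent at the start is a ketene unit and an amide unit in which N9 and the carbonyl group share C10. The aldehyde group, the ketone group and the hemiaminal carbon are gone.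

The second reaction ends as `[O+:14]#[C-:6]` and `C[C:2](N)=[CH2:15]`. The former is carbon monoxide, drawn with a positive charge on O14 and a negative charge on C6. The latter is an enamine, with the methyl group and the amino group still on C2 and the two hydrogens still on C15. C2-C6 breaks and C15-C6 breaks, and the carbonyl carbon leaves the ring with its oxygen. C6-O14 rises to a triple bond, and C2-C15 rises to a double bond. In the drawing two bonds break and none forms. In the transition state three of the four named atoms form a ring, C2, C6 and C15. O14 lies outside it. The ring of the start is gone at the end, and a carbon-carbon double bond and a molecule of carbon monoxide stand in its place.

Side by side, the drawings share several features. Each starts from one molecule with a ketone group, and each ends as two molecules. In each, the ketone carbon gives up a bond to a neighbouring carbon. In each, a nitrogen stands on a carbon at the changing bonds. The drawings part in other ways. The first molecule is open and the second is a ring. The first holds eight heavy atoms, three of them oxygen, and the second holds six, one of them oxygen. The first carries an aldehyde group and a hydroxyl group, and the second carries neither. In the first reaction seven bonds to hydrogen can be counted: three on the methyl group and one each on N9, C10, O13 and C3. In the second reaction seven can be counted as well: three on the methyl group, two on the amino nitrogen and two on C15. In the first reaction one hydrogen changes its atom, namely H13. In the second reaction every hydrogen ends on the atom where it began. Set beside each other, one or more of the bonds that form or break in the first reaction end at a hydrogen atom, in the second reaction none does; both start from one molecule and end as more than one; the two are paired because their electronic barriers lie within 5.0 kcal/mol, their heavy atoms within three, they share no molecule and are not of one class.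

All barriers here stand at ωB97M-V/def2-TZVP on geometries from B3LYP-D3(BJ)/def2-SVP in the gas phase; each barrier is counted from the minimum at the reactant end of the path. A frequency calculation at B3LYP-D3(BJ)/def2-SVP gives the zero-point and thermal terms; the temperature is 298.15 K. From electronic energy to free energy, the first reaction's barrier in kcal/mol reads 37.8 (electronic energy), 34.4 (zero-point energy added), 34.2 (enthalpy), 34.1 (free energy, harmonic, 1 atm), 34.3 (free energy, low modes after Grimme, 1 M). The second reaction's barrier in kcal/mol: electronic energy 33.9; with zero-point energy 32.1; enthalpy 32.1; free energy (harmonic, 1 atm) 32.1; free energy (low modes after Grimme, 1 M) 32.1. The drawings also carry a count of molecules: one on the left of each arrow, two on the right. Moving the standard state from 1 atm to 1 M leaves both free-energy barriers as they are: in each reaction one species goes in and one saddle point comes out. Apart from the standard state, the last step moves the first reaction's barrier by +0.2 and the second's by 0.0 kcal/mol: the low modes' treatment after Grimme.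

In electronic energy the first reaction's barrier is the higher by 3.9 kcal/mol, in free energy (low modes after Grimme, 1 M) by 2.2 kcal/mol: the gap has shrunk by 1.7 kcal/mol. Zero-point energy gives -1.6, the step to enthalpy -0.2, the step to free energy -0.1 and the last step +0.2 kcal/mol to the first reaction's barrier less the second's: in sum -1.7 kcal/mol, from +3.9 kcal/mol in electronic energy to +2.2 kcal/mol in free energy (low modes after Grimme, 1 M); a plus raises the first reaction's barrier against the second's. Of the four steps zero-point energy moves the gap most; in 81 of every 100 pairs of this kind (a hydrogen at the changing bonds in one reaction alone; both from one molecule to more than one) drawn as this one is, computed alike, in which one step leads at all, the same step leads. Adding zero-point energy moves the first reaction's barrier by -3.4 and the second reaction's by -1.8 kcal/mol: the first reaction's step is the lower by 1.6 kcal/mol. O13-H13 is the bond of the hydroxyl group on C10, the carbon that also carries N9 and C5. The first reaction has seven modes above 2,500 cm-1 in the reactant and six at the saddle point; the second has seven and seven; in both the first count equals the number of bonds to hydrogen atoms; O13-H13, the one bond to hydrogen that breaks in the first reaction, stands beside one such mode that is missing at its saddle point; the second reaction has no bond to hydrogen that breaks and keeps every such mode. Back on the two drawings, with their bonds to hydrogen and everything else, of the two zero-point steps the modes above 2,500 cm-1 give -5.3 in the first reaction and +0.5 kcal/mol in the second, 5.8 kcal/mol apart, the lower in the first reaction; all other modes together give +1.9 in the first and -2.3 kcal/mol in the second. One drawing moves a hydrogen between two oxygen atoms and the other keeps each hydrogen on its atom, and in this pair, as in 82 of 100 of its kind, the lower zero-point step is that of the reaction with a hydrogen among the atoms whose bonds form or break; here every pair of the kind is counted, whichever step leads, and only the two zero-point steps are compared. The modes above 2,500 cm-1 are the stretches of the bonds to hydrogen; in the first reaction the hydrogen whose bond breaks has no such stretch at the saddle point, and that stretch's zero-point energy comes off the barrier; of the 5.8 kcal/mol that the modes above 2,500 cm-1 put between the two zero-point steps, all other modes together take back 4.2 kcal/mol.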